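`COC(=O)[C:5]#[N+:8][S-:1].COC(=O)[C:4]#[C:3]c1ccccc1`

C5-C3 and S1-C4 are the two bonds to be made in this reaction, and C5-N8 and C3-C4 are the two that give up bond order, while no bond is marked to break: `COC(=O)[C:5]#[N+:8][S-:1].COC(=O)[C:4]#[C:3]c1ccccc1>>COC(=O)[c:5]1[n:8][s:1][c:4](C(=O)OC)[c:3]1-c1ccccc1`. The step drawn here, read from left to right, is a 1,3-dipolar cycloaddition of a nitrile sulfide to an alkyne.

The first partner, `COC(=O)[C:5]#[N+:8][S-:1]`, is built on the three-atom unit C5, N8 and S1. C5 carries a methyl ester group and is joined to N8 by a triple bond. N8 carries a formal positive charge and is joined to S1. S1 is the end atom of the molecule, carries a formal negative charge and bears nothing else.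

The second partner, `COC(=O)[C:4]#[C:3]c1ccccc1`, is an alkyne with the triple bond C3-C4. C4 carries the second methyl ester group of the reaction, and C3 carries a phenyl ring. Neither alkyne carbon bears a hydrogen.

The two end atoms of the three-atom unit are the ones that bond to the alkyne. C5-C3 joins the carbon with the first ester group to the carbon with the phenyl ring. S1-C4 joins the sulfur to the carbon with the second ester group. N8 gains no new partner and stays joined to C5 and S1. Both new bonds belong to the same step, as drawn, and no atom leaves, so every atom of the two reactants is present in `COC(=O)c1nsc(C(=O)OC)c1-c1ccccc1`.

What is new in this product is a five-membered ring of one sulfur, one nitrogen and three carbons, with no formal charge left on N8 or S1. Written with alternating bonds, the ring has a double bond at C5-N8 and another at C3-C4, where each reactant has a triple bond. The phenyl ring on C3 stands between the two ester-bearing ring carbons, C5 and C4.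

Both barriers count from the separated molecules, at B3LYP-D3(BJ)/def2-SVP, with geometries and harmonic frequencies of that level, as ideal gases at 298.15 K and 1 atm each; in this class two molecules meet at the saddle point. The Gibbs free energy of activation is the electronic barrier plus the changes in zero-point energy and thermal enthalpy, plus the entropy term, which is minus the temperature times the change in entropy. A correction of +13.7 kcal/mol leads from 3.9 kcal/mol in electronic energy to 17.6 kcal/mol in free energy. By itself the entropy term is +13.6 kcal/mol: two molecules that moved freely are one unit at the saddle point, and that motion is now vibration. Over 337 counted reactions of the class: a median of +12.0 kcal/mol, +10.6 kcal/mol to +13.8 kcal/mol for four in five; here it lies inside that range. For a further reaction of the class: its electronic barrier plus 12.0 kcal/mol, margin 1.8 kcal/mol: enough in at least four of five counted reactions. This reaction's own sum, 15.9 kcal/mol, misses the computed 17.6 kcal/mol by 1.7 kcal/mol: inside the margin.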